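The 4-cyanophenyl member: `N#Cc1ccc([CH:2]=[CH2:6])cc1.FC(F)(F)[C:5](=[O:1])[O:8][OH:4]>>N#Cc1ccc([C@H:2]2[CH2:6][O:4]2)cc1.FC(F)(F)[C:5]([OH:1])=[O:8]`

The isobutyl member: `CC(C)C[CH:2]=[CH2:6].FC(F)(F)[C:5](=[O:1])[O:8][OH:4]>>CC(C)C[C@H:2]1[CH2:6][O:4]1.FC(F)(F)[C:5]([OH:1])=[O:8]`

Taken from left to right as drawn, the one reaction is an epoxidation of an alkene by a peracid (the Prilezhaev reaction) and so is the other.

Both reactions use the same peracid, with a trifluoromethyl group on C5, O1 and O8 bonded to C5, O4 bonded to O8, and H4 on O4. On the left-hand side, that peracid stands beside a terminal alkene with C2 and C6 as its double-bonded carbons. On the right-hand side of each reaction stand an epoxide and trifluoroacetic acid. Each epoxide is a three-membered ring.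

The right-hand side has C6-O4 and C2-O4, which close the ring around O4, and H4-O1 on the acid. O4-H4 and O4-O8 are gone. C6-C2 drops to a single bond, C5-O1 drops to a single bond, and O8-C5 rises to a double bond.

The one group that changes is the group on C2. In the 4-cyanophenyl member, a benzene ring is joined to C2 through one ring carbon, and the cyano group stands para to that carbon, further off from the atoms whose bonds change. In the isobutyl member, C2 carries a methylene carbon, and next to that stands a carbon with two methyl groups. In both members the group sits directly on C2: on an alkene carbon on the left-hand side and on an epoxide ring carbon on the right-hand side.

The four numbers rest on the structures optimised in the gas phase; what is compared throughout is the electronic reaction energy at B3LYP-D3(BJ)/def2-SVP; two reaction energies within 1.0 kcal/mol of each other are too close to call; otherwise the more negative one is named as the lower; a reaction energy is, for both members, the difference between the separate, relaxed molecules of the two sides, left-hand side subtracted from right-hand side.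

The 4-cyanophenyl member's reaction energy in the gas phase amounts to -49.4 kcal/mol, the isobutyl member's to -51.8 kcal/mol: the isobutyl member is lower in reaction energy by 2.4 kcal/mol.

In a conductor-like polarizable continuum model of acetonitrile the reaction energy of the 4-cyanophenyl member is -52.7 kcal/mol and that of the isobutyl member -55.6 kcal/mol; the isobutyl member's reaction energy is the lower of the two, by 2.9 kcal/mol.

The difference, the isobutyl member's reaction energy less the 4-cyanophenyl member's, is itself a reaction energy: that of a formal exchange, the isobutyl member's reaction run forwards and the 4-cyanophenyl member's run backwards.

Between the gas phase and the conductor-like model of acetonitrile the shifts in reaction energy are -3.3 kcal/mol for the 4-cyanophenyl member, -3.8 kcal/mol for the isobutyl member; with its sign, the difference is -2.4 kcal/mol before and -2.9 kcal/mol after the change, 0.5 kcal/mol apart.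

For this class the count runs over 570 pairs, which draw on 412 reactions: this change of medium shifts a reaction energy by 2.7 kcal/mol and the difference within a pair by 0.3 kcal/mol, median sizes; in eight pairs out of ten the difference changes by at most 0.8 kcal/mol; for the 314 pairs that can be ranked in the gas phase, the ranking in the conductor-like model of acetonitrile is the same in 288, reversed in none and too close to call in 26; this pair was itself counted.

For one more pair from the class, the difference in the gas phase serves as the estimate in the conductor-like model of acetonitrile, to within 0.8 kcal/mol eight times out of ten; the ranking is kept in 288 of 314 ranked pairs; the 0.3 kcal/mol of a difference compares with 2.7 kcal/mol for a reaction energy on its own: at least double; the accuracy of the continuum model is not what these counts test.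

This pair: a change of 0.5 kcal/mol in the difference, within the 0.8 kcal/mol that covers eight pairs in ten; and the isobutyl member keeps the lower reaction energy from the gas phase to the conductor-like model of acetonitrile.

How often such an estimate holds was counted on some computed cases of the class; for further cases it may hold less often.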